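`C=[N:5]/C=[CH:2]\[C:7](=C)C`

How much does the barrier of this step depend on the kind of calculation behind it?

Start with the two bonds in play, C7-N5 and C7-C2, in the reaction as drawn: `C=[N:5]/C=[CH:2]\[C:7](=C)C>>[H]/[C-:2]=C/[N+:5](=C)[C:7](=C)C`. In this step, as in every member of its class, a carbon-nitrogen bond forms and a carbon-carbon bond breaks; the members are steps that start from one molecule, all from two public data sets and recomputed here. In the steps of one class the same bonds change and the same ones share an atom; the members have at most 10 non-hydrogen atoms.

The reactant is an open chain of seven heavy atoms, six carbons and one nitrogen, uncharged as drawn. N5 bears a methylene end through a double bond, and a single bond joins it to an unlabelled carbon with one hydrogen. That carbon has a double bond to C2, which places N5 and C2 one atom apart on the chain. C2 carries one hydrogen and a single bond to C7. Besides C2, C7 bears a methyl group and a second methylene end through a double bond. In the step, C7-C2 breaks and C7-N5 forms. The new bond gives N5 three carbon neighbours and a formal positive charge. C2 now bears a formal negative charge, with one hydrogen and its double bond to the unlabelled carbon as its remaining bonds.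

Counted from the minimum at the reactant end of the path: electronic energies, gas phase, geometries from B3LYP-D3(BJ)/def2-SVP throughout. This step's barrier is 82.8 kcal/mol at B3LYP/def2-SVP and 82.7 kcal/mol at B3LYP-D3(BJ)/def2-SVP: it moves by -0.1 kcal/mol. For that change the class's median is -0.3 kcal/mol over 297 steps computed alike; eight of ten lie between -1.0 kcal/mol and +0.4 kcal/mol; this step lies inside that span. -0.3 kcal/mol: so small is the class's median move between B3LYP/def2-SVP and B3LYP-D3(BJ)/def2-SVP; for a next step of this class computed alike the allowance is what matters, 0.7 kcal/mol around the barrier at B3LYP/def2-SVP with the median added; eight of ten or more of the counted steps lay inside. Taken as it is, this step's barrier at B3LYP/def2-SVP misses the one at B3LYP-D3(BJ)/def2-SVP by 0.1 kcal/mol; the class's median added gives a sum of 82.5 kcal/mol, 0.2 kcal/mol away: within the allowance; for this one step adding the median widens the miss. This step is one of the 297 steps counted.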